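Start with the groups you can read off the drawing in `[H]/[N:6]=[CH:10]/[C:1](C)=[C:9]=[NH:5].C=[CH2:3]>>[H]/[N:5]=[C:9](/[C:1](C)=[CH:10]\[NH2:6])[CH:3]=C`: C1 carries a methyl group, and its two other neighbours are the imine carbon C10 and the ketenimine carbon C9.

The bonds that change in this step: a carbon-carbon bond forms, a hydrogen-nitrogen bond forms, a carbon-hydrogen bond breaks, a carbon-carbon single bond becomes a double bond, a carbon-carbon double bond becomes a single bond and a carbon-nitrogen double bond becomes a single bond; the members of its class, steps that start from two molecules, drawn from a public data set and recomputed here, share this pattern.

Membership goes by the changing bonds and by which of them share an atom, not by what else the molecules bear; the largest member has 9 non-hydrogen atoms.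

What are the two molecules you are looking at? One is a ketenimine: C9 has a double bond to C1 and another to N5, and N5 bears one hydrogen. Its imine end is C10, which bears one hydrogen and has a double bond to N6, and N6 bears one hydrogen as well. The other molecule is ethene, and its reacting atoms are C3 and the hydrogen H3 on it.

Which bonds change? C9-C3 forms, and this joins the two molecules. C3-H3 breaks and N6-H3 forms, which hands H3 from carbon to nitrogen. N6-C10 drops to a single bond, C1-C10 rises to a double bond, and C9-C1 drops to a single bond. At the saddle point six of the seven named atoms form a ring, and N5 lies outside it.

And what is new in the product? C9 now bears a vinyl group through C3, and N6 is an amino group on C10, with two hydrogens.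

Electronic energies in the gas phase, barriers from the separated molecules; both levels on geometries from B3LYP-D3(BJ)/def2-SVP.

At M06-2X/def2-TZVP this step's barrier is 38.2 kcal/mol, at ωB97M-V/def2-TZVP 38.6 kcal/mol: a move by +0.4 kcal/mol.

Among the 51 steps of its class computed alike the median move is +0.7 kcal/mol; between -0.1 kcal/mol and +1.1 kcal/mol lie eight of ten: this step lies inside that span.

Here the allowance outweighs the class's median move, +0.7 kcal/mol; for a next step computed alike expect the barrier at ωB97M-V/def2-TZVP within 0.8 kcal/mol of its barrier at M06-2X/def2-TZVP plus the class's median: the sum lay that near in eight of ten or more of the steps counted.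

This step's own two misses: 0.4 kcal/mol with nothing added, 0.3 kcal/mol with the median added (38.9 kcal/mol against 38.6 kcal/mol); the second is within the allowance.

This step is one of the 51 steps counted.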